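The structure under discussion is `O=C(Cn1n[c:4]([CH:3]2[CH2:2][CH2:5][C:9]([F:1])([F:6])[CH2:7][CH2:8]2)c2cnccc2c1=O)NC1Cc2ccccc2C1`. From the benzene end, the saturated ring of the indane carries the amide nitrogen, and the amide carbonyl leads through a methylene to a ring nitrogen of a bicyclic lactam, whose other ring holds a pyridine nitrogen. On the far side of the lactam ring stands C4, and the bond C4-C3 ties the bicycle to the moving part, the saturated ring C3-C8-C7-C9-C5-C2, with F1 and F6 on C9, opposite C3. What happens here is a cyclohexane ring moving out of its chair. The chair is the one in which C4 on C3 is axial, F6 on C9 is equatorial and F1 on C9 is axial. Both energies and geometries are those of a neural network potential, OrbMol v2.

The forecaster began from the bare ring, where leaving a chair passes over a crest shaped like a half-chair and ends in a twist-boat, and asked how this start departed from that baseline. The start was judged the less favourable chair, with the heteroaryl group on C3 axial and pressing on the axial hydrogens of C7 and C5. C4 was flanked by a ring nitrogen and by an aromatic hydrogen, and the forecaster reasoned that the flat group could not turn fully edge-on without contact. Leaving the chair was thought to release much of that strain, since a twist-boat could place the group in a roomier, pseudo-equatorial site, and the end state was forecast to lie well under the bare-ring figure. The crest was thought to gain less, because relief there was only partial and flattening the ring near C3 brought the aryl group against neighbouring hydrogens, leaving the barrier only somewhat under the baseline. The fluorines F1 and F6 were set aside as a minor factor, lying across the ring from C3 and out of reach of the aryl group, with the dipole changing little. The amide side chain was dismissed as remote, good for only minor contact effects in the gas phase.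

From the chair the ring moves to a boat-like form. The potential was built to copy ωB97M-V/def2-TZVPD. The ring's puckering amplitude goes from 0.54 Å in the chair to 0.59 Å in the transition structure and to 0.72 Å in the boat-like form. The measure is gas-phase electronic energy, from the starting form. The path begins with a climb of 8.4 kcal/mol to the saddle point. The path was followed from a single starting conformer. The guess for the barrier, 9.0 kcal/mol, ended up 0.6 kcal/mol too high. The step ends 6.4 kcal/mol above its start. That form is held in its well by 2.0 kcal/mol for the reverse step. The guess for the end minus the start, 3.6 kcal/mol, came out 2.8 kcal/mol too low. Whether this chair is the lower of the two was not computed. Other ways out of this chair, and the other chair, were not computed.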